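`Brc1ccc([C:5]([CH:4]=[C:9]=[O:1])=[O:2])cc1.C[C:10]#[C:7]C`

In the first partner, C5 carries a bromophenyl ring and the carbonyl oxygen O2. Next to C5 stands C4, a carbon with one hydrogen, and C4 is joined to C9, which holds double bonds to both C4 and O1. In the second partner, C10 and C7 share a triple bond, and each of the two carbons carries one methyl group. The reaction as drawn is `Brc1ccc([C:5]([CH:4]=[C:9]=[O:1])=[O:2])cc1.C[C:10]#[C:7]C>>C[c:10]1[o:2][c:5](-c2ccc(Br)cc2)[cH:4][c:9](=[O:1])[c:7]1C`. O2-C10 and C9-C7 are the two bonds that form, so a six-membered ring of O2, C5, C4, C9, C7 and C10 closes. C5-C4 rises to a double bond, O2-C5 and C4-C9 each drop to a single bond, and C10-C7 is a double bond in the product as drawn. The step drawn here, read from left to right, is a [4+2] cycloaddition of an alpha-oxoketene with an alkyne to a 4H-pyran-4-one.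

The saddle point and the minima on both sides were optimised at B3LYP-D3(BJ)/def2-SVP in the gas phase. Every other level is a single point on those structures. How high is the barrier of this step at each level, and how far do the numbers differ from level to level? What follows is electronic energy at B3LYP-D3(BJ)/def2-SVP in the gas phase wherever nothing else is named, with each barrier counted from the complex of the two partners. At the geometry's own level, the step has a barrier of 20.8 kcal/mol in electronic energy above the complex of the two partners at B3LYP-D3(BJ)/def2-SVP in the gas phase. Two single points share one basis set. The first of them gives a barrier of 18.0 kcal/mol in electronic energy above the complex of the two partners at B3LYP/6-31G(d)//B3LYP-D3(BJ)/def2-SVP in the gas phase. Its companion gives a barrier of 19.4 kcal/mol in electronic energy above the complex of the two partners at B3LYP-D3(BJ)/6-31G(d)//B3LYP-D3(BJ)/def2-SVP in the gas phase. With the functional of the optimisation and a new basis set, the calculation finds a barrier of 22.8 kcal/mol in electronic energy above the complex of the two partners at B3LYP-D3(BJ)/def2-TZVP//B3LYP-D3(BJ)/def2-SVP in the gas phase. The last single point keeps the basis set of the optimisation, takes a second functional and yields a barrier of 25.4 kcal/mol in electronic energy above the complex of the two partners at ωB97X-D/def2-SVP//B3LYP-D3(BJ)/def2-SVP in the gas phase.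

What separates the two ends of the path at these levels? The geometry's own level puts down a reaction energy in electronic energy between the minima at the two ends of the path at B3LYP-D3(BJ)/def2-SVP in the gas phase that comes to -53.4 kcal/mol. From the first single point comes a reaction energy in electronic energy between the minima at the two ends of the path at B3LYP/6-31G(d)//B3LYP-D3(BJ)/def2-SVP in the gas phase that comes to -54.6 kcal/mol. Its companion gives a reaction energy in electronic energy between the minima at the two ends of the path at B3LYP-D3(BJ)/6-31G(d)//B3LYP-D3(BJ)/def2-SVP in the gas phase that comes to -53.9 kcal/mol. The new basis set brings a reaction energy in electronic energy between the minima at the two ends of the path at B3LYP-D3(BJ)/def2-TZVP//B3LYP-D3(BJ)/def2-SVP in the gas phase that comes to -47.3 kcal/mol. The second functional yields a reaction energy in electronic energy between the minima at the two ends of the path at ωB97X-D/def2-SVP//B3LYP-D3(BJ)/def2-SVP in the gas phase that comes to -55.1 kcal/mol.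

How large is each shift of the barrier against the geometry's own level? The levels now come in the same order as above. Going from B3LYP-D3(BJ)/def2-SVP to B3LYP/6-31G(d)//B3LYP-D3(BJ)/def2-SVP, in electronic energy in the gas phase, lowers the barrier, counted from the complex of the two partners, by 2.8 kcal/mol. Next, going from B3LYP-D3(BJ)/def2-SVP to B3LYP-D3(BJ)/6-31G(d)//B3LYP-D3(BJ)/def2-SVP, in electronic energy in the gas phase, lowers the barrier, counted from the complex of the two partners, by 1.4 kcal/mol. For the new basis set, going from B3LYP-D3(BJ)/def2-SVP to B3LYP-D3(BJ)/def2-TZVP//B3LYP-D3(BJ)/def2-SVP, in electronic energy in the gas phase, raises the barrier, counted from the complex of the two partners, by 2.0 kcal/mol. For the second functional, going from B3LYP-D3(BJ)/def2-SVP to ωB97X-D/def2-SVP//B3LYP-D3(BJ)/def2-SVP, in electronic energy in the gas phase, raises the barrier, counted from the complex of the two partners, by 4.6 kcal/mol.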